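`COB(OC)[C@@H]1[C@@H](C)[C@H:5]2[CH:6]=[CH:3][C@@H:8]1[C:9](=O)[O:2]2>>O=[C:9]=[O:2].COB(OC)[C@@H]1[C@@H](C)[CH:5]=[CH:6][CH:3]=[CH:8]1`

`C[C@H]1[C@H](C=O)[C@@H:8]2[C:9](=O)[O:2][C@H:5]1[CH:6]=[CH:3]2>>O=[C:9]=[O:2].C[C@H]1[C@H](C=O)[CH:8]=[CH:3][CH:6]=[CH:5]1`

The two reactions shown share their class: either one, taken from left to right as drawn, is a retro-Diels-Alder loss of carbon dioxide from the bicyclic adduct of a 2-pyrone and an alkene.

The single change between the two structures is one group: the dimethoxyboryl member carries a boron atom with two methoxy groups at the place where the formyl member carries a formyl group. On the left-hand side of each reaction stands one molecule, a bicyclic adduct: a six-membered carbon ring with one double bond and a methyl group, spanned by a bridge of one carbonyl carbon and one oxygen. In the labels of both reactions, that bridge joins C8 to C5 through C9 and O2, and the ring double bond is C3-C6. On the right-hand side stand two molecules: carbon dioxide, built from C9, O2 and the carbonyl oxygen, and a six-membered carbon ring with two double bonds. Two bonds break, C8-C9 and C5-O2. C8-C3 rises to a double bond, and so does C6-C5, while C3-C6 drops to a single bond. In the carbon dioxide, O2-C9 rises to a double bond. The changed group stands on the ring carbon bonded to C8, next to an atom whose bonds change, on the left-hand side and on the right-hand side alike. The methyl group stands on the ring carbon bonded to C5.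

The four numbers rest on the structures optimised in the gas phase; for both members the reaction energy is taken between the separate, relaxed molecules of the two sides, right-hand side less left-hand side; what is compared throughout is the electronic reaction energy at B3LYP-D3(BJ)/def2-SVP; which member has the lower, that is the more negative, reaction energy is said only for differences above 1.0 kcal/mol.

In the gas phase, -1.6 kcal/mol is computed as the reaction energy of the dimethoxyboryl member, -3.7 kcal/mol as that of the formyl member: a difference of 2.1 kcal/mol, and the formyl member lies lower.

The dimethoxyboryl member's reaction energy in a conductor-like polarizable continuum model of toluene amounts to 0.2 kcal/mol, the formyl member's to -1.7 kcal/mol: a difference of 1.9 kcal/mol, and the formyl member lies lower.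

Subtracting the dimethoxyboryl member's reaction energy from the formyl member's gives the energy of a formal exchange: the formyl member's reaction forwards, the dimethoxyboryl member's backwards.

Putting the conductor-like model of toluene in place of the gas phase shifts the dimethoxyboryl member's reaction energy by +1.8 kcal/mol and the formyl member's by +2.0 kcal/mol; that takes the difference from -2.1 kcal/mol to -1.9 kcal/mol: a change of 0.2 kcal/mol.

The count for this class covers 107 pairs built from 109 reactions: by size, reaction energies shift by 1.9 kcal/mol in the median and differences change by 0.3 kcal/mol; eight in ten differences change by no more than 0.5 kcal/mol; a lower member is named in the gas phase in 50 pairs; in the conductor-like model of toluene that member stays lower in 45, gives way in none, and the call is too close in 5; this pair is one of the pairs counted for the class.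

If a further pair from the class is to be judged, the difference in the conductor-like model of toluene can be put equal to the one in the gas phase, a rule that is off by 0.5 kcal/mol or less eight times out of ten; of the 50 ranked pairs the ranking survives in 45; a difference changes by 0.3 kcal/mol in the median, a reaction energy on its own shifts by 1.9 kcal/mol: at least twice as much; the accuracy of the continuum model is not what these counts test.

For this pair the rule is off by 0.2 kcal/mol, a miss within the 0.5 kcal/mol that covers eight pairs in ten; in the gas phase as in the conductor-like model of toluene, the lower reaction energy belongs to the formyl member.

How often such an estimate holds was counted on some computed cases of the class; for further cases it may hold less often.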